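The ring in which the bonds change can be read from the reaction as drawn: `COC/[CH:4]=[CH:8]/[CH:3]=[CH2:5].O=C[C:2](Cl)=[CH2:7]>>COC[C@@H:4]1[CH:8]=[CH:3][CH2:5][C@@:2](Cl)(C=O)[CH2:7]1`. At the saddle point the reacting atoms form a ring of six atoms: C5, C3, C8 and C4 come from `[CH2:5]=[CH:3]/[CH:8]=[CH:4]/COC`, and C7 and C2 come from `[CH2:7]=[C:2](Cl)C=O`. The step drawn here, read from left to right, is a Diels-Alder reaction. Walk along the chain of the diene: C5 is its methylene end, and C4 is the carbon at the other end, carrying the methoxymethyl group. In the second molecule C7 is the methylene end, while C2 carries the chlorine and the formyl group. Two bonds form, C5-C2 and C4-C7. C5-C3, C8-C4 and C2-C7 each drop to a single bond, and C3-C8 rises to a double bond. In the product C2 is a ring carbon that holds both the chlorine and the formyl group. The transition state is exo, with the formyl group as the reference, and s-cis.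

This saddle point and the minima on both sides were optimised at B3LYP-D3(BJ)/def2-SVP, and each further level is a single point on those structures. Two things are open. How high is the barrier at the level of the geometry, and what is the energy of the whole step? How far do those numbers differ from level to level?

Energies are given in electronic energy at B3LYP-D3(BJ)/def2-SVP in the gas phase and a barrier is counted from the separated molecules, unless something else is named. For the climb to the saddle point, the calculation finds a barrier of 9.4 kcal/mol in electronic energy above the separated molecules at B3LYP-D3(BJ)/def2-SVP in the gas phase. The whole step, from the diene and its partner to the ring product, comes with a reaction energy of -46.9 kcal/mol in electronic energy between the separate, relaxed molecules of the two sides at B3LYP-D3(BJ)/def2-SVP in the gas phase.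

Now take the same structures to the next level. The climb to the saddle point now comes out as a barrier of 10.9 kcal/mol in electronic energy above the separated molecules at PBE0-D3(BJ)/def2-TZVP//B3LYP-D3(BJ)/def2-SVP in the gas phase. For the whole step, this single point has a reaction energy of -50.3 kcal/mol in electronic energy between the separate, relaxed molecules of the two sides at PBE0-D3(BJ)/def2-TZVP//B3LYP-D3(BJ)/def2-SVP in the gas phase. Set against the level of the geometry, with B3LYP-D3(BJ)/def2-SVP as the reference, PBE0-D3(BJ)/def2-TZVP//B3LYP-D3(BJ)/def2-SVP gives a barrier, counted from the separated molecules, that is 1.5 kcal/mol higher, in electronic energy in the gas phase.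

One more level remains, again on the same structures. Its single point on the saddle point yields a barrier of 17.6 kcal/mol in electronic energy above the separated molecules at ωB97X-D/def2-TZVP//B3LYP-D3(BJ)/def2-SVP in the gas phase. The whole step stands at a reaction energy of -47.0 kcal/mol in electronic energy between the separate, relaxed molecules of the two sides at ωB97X-D/def2-TZVP//B3LYP-D3(BJ)/def2-SVP in the gas phase. Set against the level of the geometry once more, with B3LYP-D3(BJ)/def2-SVP as the reference, ωB97X-D/def2-TZVP//B3LYP-D3(BJ)/def2-SVP gives a barrier, counted from the separated molecules, that is 8.2 kcal/mol higher, in electronic energy in the gas phase.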